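I start from what is drawn. The reactant `N[c:1]1[n:5][n:8][nH:3][cH:9]1` is a five-membered ring. C1 carries an amino group and sits between N5 and C9. C9 carries one hydrogen and is joined to N3. N3 carries its own hydrogen and is joined to N8. N8 links N3 to N5. That makes three ring nitrogens in a row, N5, N8, N3, and two ring carbons.

Now the product, `[H]/[N:3]=[CH:9]/[C:1](N)=[N+:5]=[N-:8]`. It is an open chain. N3 is an imine nitrogen, still with its hydrogen, double-bonded to C9. C9 is singly bonded to C1. C1 keeps the amino group and is double-bonded to N5. N5 has a formal positive charge, the end atom N8 a formal negative one.

What has to happen? One bond breaks, and it is N3-N8. No new bond forms. The ring simply opens between two nitrogens. The rest is a reshuffling of bond orders along the chain. C9-N3 rises to a double bond. C1-C9 drops to a single bond. I commit to that: a ring opening in one step, with the amino group and both hydrogens staying where they are.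

Next I need energies, and for them a convention. Here the level is B3LYP-D3(BJ)/def2-SVP in the gas phase and the energies are given in electronic energy, unless something else is named; a barrier is counted from the minimum at the reactant end of the path. The saddle point and the minima on both sides were optimised at that level; every other level is a single point on those structures.

How high is the climb to the saddle point? At the geometry's own level I find a barrier in electronic energy above the minimum at the reactant end of the path at B3LYP-D3(BJ)/def2-SVP in the gas phase that comes to 32.0 kcal/mol. And where does the open chain end up? The same calculation yields a reaction energy of 26.1 kcal/mol in electronic energy between the minima at the two ends of the path at B3LYP-D3(BJ)/def2-SVP in the gas phase.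

How far does the number differ from level to level? I take the nearest name first. There the step has a barrier in electronic energy above the minimum at the reactant end of the path at B3LYP/def2-SVP//B3LYP-D3(BJ)/def2-SVP in the gas phase that comes to 32.2 kcal/mol. As for the shift, set against B3LYP-D3(BJ)/def2-SVP, B3LYP/def2-SVP//B3LYP-D3(BJ)/def2-SVP moves the barrier, counted from the minimum at the reactant end of the path, by 0.2 kcal/mol, which counts as about the same, both in electronic energy in the gas phase. For the two ends of the path this level has a reaction energy of 25.9 kcal/mol in electronic energy between the minima at the two ends of the path at B3LYP/def2-SVP//B3LYP-D3(BJ)/def2-SVP in the gas phase.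

Now the next level by name. The single points come out with a barrier in electronic energy above the minimum at the reactant end of the path at M06-2X/def2-TZVP//B3LYP-D3(BJ)/def2-SVP in the gas phase that comes to 36.4 kcal/mol. Here set against B3LYP-D3(BJ)/def2-SVP, M06-2X/def2-TZVP//B3LYP-D3(BJ)/def2-SVP raises the barrier, counted from the minimum at the reactant end of the path, by 4.4 kcal/mol, both in electronic energy in the gas phase. For the open chain I note a reaction energy of 27.2 kcal/mol in electronic energy between the minima at the two ends of the path at M06-2X/def2-TZVP//B3LYP-D3(BJ)/def2-SVP in the gas phase.

One level remains. It brings a barrier in electronic energy above the minimum at the reactant end of the path at ωB97M-V/def2-TZVP//B3LYP-D3(BJ)/def2-SVP in the gas phase that comes to 36.2 kcal/mol. Beside it stands a reaction energy of 29.0 kcal/mol in electronic energy between the minima at the two ends of the path at ωB97M-V/def2-TZVP//B3LYP-D3(BJ)/def2-SVP in the gas phase. For the shift, set against B3LYP-D3(BJ)/def2-SVP, ωB97M-V/def2-TZVP//B3LYP-D3(BJ)/def2-SVP raises the barrier, counted from the minimum at the reactant end of the path, by 4.2 kcal/mol, both in electronic energy in the gas phase.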